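Let us begin at the reactant end of the path, before any bond has started to change. You have one open-chain molecule in front of you, and this is the whole step, with its reacting atoms labelled: `CO/[CH:2]=[CH:8]/[CH:3]=[CH:1]/CCC/[CH:6]=[CH:5]/C(F)(F)F>>CO[C@@H:2]1[CH:8]=[CH:3][C@@H:1]2CCC[C@H:6]2[C@@H:5]1C(F)(F)F`.

As drawn, from left to right, this step is an intramolecular Diels-Alder reaction.

So where are the reacting parts in that single chain? Start at the left. A methoxy group sits on C2, bonded through its oxygen. C2 is doubly bonded to C8, C8 is singly bonded to C3, and C3 is doubly bonded to C1. There is your diene: four carbons in a row, each bearing one hydrogen. And what hangs on its other end? C1 carries a chain of three methylene groups, and that chain ends at C6. C6 is doubly bonded to C5, and C5 bears the trifluoromethyl group.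

Now look at the substituents on the reacting atoms. The two ends of the diene differ as drawn: C2 has the methoxy group, C1 the tether. The two carbons of the remaining double bond differ too: C6 has the tether, C5 the trifluoromethyl group. C8 and C3 bear a hydrogen each and nothing else beyond their carbon neighbours.

Which atoms meet? Two bonds form. C1-C6 forms, joining the tethered end of the diene to the tethered carbon of the other double bond. C2-C5 forms, joining the carbon with the methoxy group to the carbon with the trifluoromethyl group. Nothing breaks outright. What becomes of the three double bonds, then? C2-C8 drops to a single bond, C3-C1 drops to a single bond, and C5-C6 drops to a single bond. C8-C3 rises to a double bond, the one double bond left in the product.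

What do you hold at the other end of the path? A bicyclic molecule. Its six-membered ring runs through C2, C8, C3, C1, C6 and C5. Its five-membered ring runs through C1, the three methylene groups and C6, and the two rings share the C1-C6 bond. The methoxy group stands on C2 and the trifluoromethyl group on C5, now neighbours across the C2-C5 bond. C2, C1, C6 and C5 are all stereocentres in the product, each drawn with a defined configuration.

How far a bond has come means the share that it has made of its change in Wiberg bond order between the path's two ends; energies are electronic, at B3LYP-D3(BJ)/def2-SVP, in the gas phase, counted from the minimum at the reactant end of the path.

19.7 kcal/mol is the barrier, -21.1 kcal/mol the reaction energy.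

The saddle point in numbers: C2-C5 2.40 Å (bond order 0.30) and C1-C6 2.06 Å (bond order 0.46).

On the mean the two forming bonds have come 39% of their way at the saddle point; the 166 steps of its class computed alike show a median of 35%, eight of ten between 33% and 38%: this step lies at the upper edge of that span, within a point of its end.

Cut in two at their median reaction energy, -36.3 kcal/mol, these steps part so: the more downhill half has its saddle points at a median of 34%, the other half at 37%: in this class the bonds have come less far at the saddle points of the more downhill steps; this step is of the less downhill half.

Three classes computed alike, in the order of their median reaction energies, each with that median and with the median of how far the bonds have come at its saddle points: this step's own class, 166 steps: -36.3 kcal/mol, 35%; 209 steps of the kind a four-electron ring opening of a 2H-oxete: -27.6 kcal/mol, 48%; 382 steps of the kind an azide-tetrazole ring closure: +0.9 kcal/mol, 36%.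

On a next step of this step's class allow for 3 points to either side of the class's median: eight of ten or more of its steps lie within that; less far the more downhill that next step is. At the more reliable ωB97M-V/def2-TZVP the median reaction energy for the azide-tetrazole ring closure would be about -5 kcal/mol in place of +0.9 kcal/mol, so over half of the steps counted for it are downhill, not uphill.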